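In `CC(=O)/[CH:1]=[CH:7]/[CH:5]=[CH2:3].COCC[CH:4]=[O:9]>>COCC[C@H:4]1[CH2:3][CH:5]=[CH:7][C@@H:1](C(C)=O)[O:9]1`, an acetyl group sits on C1, one end of the four-carbon chain C1, C7, C5, C3, and the other end, C3, is a bare methylene. The partner is an aldehyde whose carbon C4 carries a methoxyethyl chain and whose oxygen is O9. As drawn, from left to right, this step is a hetero-Diels-Alder reaction of a diene with a heterodienophile. C3-C4 and C1-O9 are the two new bonds, and they close a ring of six atoms. C5-C7 rises to a double bond, while C3-C5, C7-C1 and C4-O9 each drop to a single bond.

The forecaster reasoned that the acetyl group on C1 should pull electron density out of the diene. The forecaster thought the aldehyde carbonyl electron poor as well. Neither partner would offer a strong donor, and the forecaster inferred that charge-transfer stabilization would be lacking. Such a poor match should give a barrier above that of a carbon-carbon cycloaddition between complementary partners. The overall change should be downhill, since new single bonds would replace pi bonds. The forecaster thought the loss of the strong carbonyl pi bond would keep that gain below the one of an all-carbon cycloaddition. Conjugation between the acetyl group and the diene would be lost as well.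

The saddle point in the calculation is endo, with a ring of six reacting atoms, and the acetyl carbonyl is s-cis to the reacting C7-C1 double bond. The setting, unless another is named: electronic energy, ωB97M-V/def2-TZVP//B3LYP-D3(BJ)/def2-SVP, the gas phase, with a barrier measured from the separated molecules. The calculation arrives at a barrier that comes to 25.7 kcal/mol in electronic energy above the separated molecules at ωB97M-V/def2-TZVP//B3LYP-D3(BJ)/def2-SVP in the gas phase. Concerning the climb itself, the blind forecast of 30.0 kcal/mol for the barrier in electronic energy above the separated molecules at ωB97M-V/def2-TZVP//B3LYP-D3(BJ)/def2-SVP in the gas phase turned out 4.3 kcal/mol too high.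

Other kinds of energy describe the same saddle point. Zero-point energy enters with a barrier that comes to 27.9 kcal/mol in electronic energy with zero-point energy above the separated molecules at ωB97M-V/def2-TZVP//B3LYP-D3(BJ)/def2-SVP in the gas phase. Enthalpy brings a barrier that comes to 26.9 kcal/mol in enthalpy above the separated molecules at ωB97M-V/def2-TZVP//B3LYP-D3(BJ)/def2-SVP in the gas phase. Free energy brings a barrier that comes to 41.4 kcal/mol in free energy (harmonic, 1 atm) above the separated molecules at ωB97M-V/def2-TZVP//B3LYP-D3(BJ)/def2-SVP in the gas phase. The Grimme treatment of low modes yields a barrier that comes to 42.4 kcal/mol in free energy (low modes after Grimme, 1 atm) above the separated molecules at ωB97M-V/def2-TZVP//B3LYP-D3(BJ)/def2-SVP in the gas phase. The standard state of a free energy for dissolved molecules is the fixed concentration at which each species is counted, stated as a molarity in place of a gas pressure. On that footing the harmonic treatment yields a barrier that comes to 39.5 kcal/mol in free energy (harmonic, 1 M) above the separated molecules at ωB97M-V/def2-TZVP//B3LYP-D3(BJ)/def2-SVP in the gas phase. The Grimme treatment, likewise, yields a barrier that comes to 40.5 kcal/mol in free energy (low modes after Grimme, 1 M) above the separated molecules at ωB97M-V/def2-TZVP//B3LYP-D3(BJ)/def2-SVP in the gas phase.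

The count can also start where the two partners already lie together. That zero brings a barrier that comes to 29.6 kcal/mol in electronic energy above the complex of the two partners at ωB97M-V/def2-TZVP//B3LYP-D3(BJ)/def2-SVP in the gas phase. The same zero carries a barrier that comes to 34.7 kcal/mol in free energy (harmonic, 1 atm) above the complex of the two partners at ωB97M-V/def2-TZVP//B3LYP-D3(BJ)/def2-SVP in the gas phase.

The step has a reaction energy that comes to -18.0 kcal/mol in electronic energy between the minima at the two ends of the path at ωB97M-V/def2-TZVP//B3LYP-D3(BJ)/def2-SVP in the gas phase. It also has a reaction energy that comes to -15.4 kcal/mol in electronic energy between the minima at the two ends of the path at B3LYP-D3(BJ)/def2-SVP in the gas phase. The calculation adds a reaction energy that comes to -27.1 kcal/mol in electronic energy between the separate, relaxed molecules of the two sides at ωB97M-V/def2-TZVP//B3LYP-D3(BJ)/def2-SVP in the gas phase. The blind forecast of -17.0 kcal/mol for the reaction energy in electronic energy between the separate, relaxed molecules of the two sides at ωB97M-V/def2-TZVP//B3LYP-D3(BJ)/def2-SVP in the gas phase turned out 10.1 kcal/mol too high.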